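At the reactant end of the path stands a single molecule, `CCCNN(C)C=O`, written with labels on the reacting atoms as `C[N:8]([CH:9]=O)[NH:2][CH2:7][CH2:1]C`. Its connectivity can be read directly. N8 carries a methyl group, the formyl carbon C9 and the neighbouring nitrogen N2. N2 bears one hydrogen and the methylene carbon C7, and C7 is joined to the methylene carbon C1, which ends in a methyl group. The products are two: `C/[N:8]=[NH+:2]/[CH2-:7]`, drawn with a formal positive charge on N2 and a formal negative charge on C7, and the aldehyde `C[CH2:1][CH:9]=O`.

Comparison of the two sides fixes the bookkeeping. The bond C7-C1 breaks and the bond N8-C9 breaks, while C1-C9 forms as a new bond. The ethyl fragment at C1 is thus handed from C7 to the formyl carbon, and the formyl group leaves N8. The drawn N8-N2 bond rises to a double bond in the charged fragment. The reacting atoms C1, C7, N2, N8 and C9 form a ring of five atoms at the transition state.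

The structures leave several matters open. How long are the three bonds at successive points of the path, and what does each arrangement cost? Where in the stretch of bond change does the transition state lie? Do the two breaking bonds give way jointly or in sequence? How high is the barrier?

Two conventions are needed for what comes next. Throughout this discussion, bond orders are Wiberg bond orders in the IAO basis. As for energies, what follows is electronic energy at B3LYP-D3(BJ)/def2-SVP in the gas phase wherever nothing else is named, with each barrier counted from the minimum at the reactant end of the path.

The place to look at the outset is the carbon chain between C7 and C1, with the distance from C1 to the formyl carbon beside it. In the calculation, 24% into the stretch of the path in which the bonds change, the electronic energy at B3LYP-D3(BJ)/def2-SVP in the gas phase stands at 56.2 kcal/mol above the minimum at the reactant end of the path; C1-C9 is 2.40 Å long (bond order 0.06), C7-C1 is 1.97 Å long (0.86), N8-C9 is 1.43 Å long (1.02).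

The next thing to inspect is the position of C1 between its old partner C7 and its new partner C9, and the state of the amide linkage at N8. This is best examined at the top of the profile, and the transition state comes at 53% of the stretch of the path in which the bonds change. At that geometry, 53% into the stretch of the path in which the bonds change, the electronic energy at B3LYP-D3(BJ)/def2-SVP in the gas phase stands at 90.4 kcal/mol above the minimum at the reactant end of the path; C1-C9 is 1.96 Å long (bond order 0.54), C7-C1 is 2.42 Å long (0.30), N8-C9 is 1.56 Å long (0.79).

The question of sequence for the two breaking bonds has a definite computed answer: along the path C7-C1 changes before N8-C9. The relative timing of the new bond C1-C9 with respect to either breaking bond is a separate matter, and this account makes no statement on it.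

What remains is the height of the profile. The path traced above has a barrier in electronic energy above the minimum at the reactant end of the path at B3LYP-D3(BJ)/def2-SVP in the gas phase that comes to 90.4 kcal/mol. A single-point evaluation on the same geometries yields a barrier in electronic energy above the minimum at the reactant end of the path at ωB97M-V/def2-TZVP//B3LYP-D3(BJ)/def2-SVP in the gas phase that comes to 92.3 kcal/mol.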